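Question: for the rearrangement `c1ccc(O[C@H:8]([O:6][CH:3]=[CH2:1])[CH:7]=[CH2:4])cc1>>c1ccc(O/[CH:8]=[CH:7]/[CH2:4][CH2:1][CH:3]=[O:6])cc1`, how high is the barrier when one set of optimised structures is evaluated at several levels of theory?

Answer. The bond to be made is C1-C4, which forms between the two terminal methylene carbons. The bond to be given up is O6-C8, which breaks at the carbon that also carries the phenoxy group. The remaining changes are read off the drawn structures. C3-O6 rises to a double bond, and the vinyl ether oxygen ends as the oxygen of an aldehyde. C8-C7 rises to a double bond, and the phenoxy group ends on an alkene carbon. C1-C3 drops to a single bond. C7-C4 drops to a single bond. The reactant `[CH2:1]=[CH:3][O:6][C@H:8]([CH:7]=[CH2:4])Oc1ccccc1` is an open chain apart from its phenyl ring, and so is the product `[O:6]=[CH:3][CH2:1][CH2:4]/[CH:7]=[CH:8]/Oc1ccccc1`. The chain C1, C3, O6, C8, C7, C4 links the two carbons that have to meet, so at the saddle point the reacting atoms form a ring of six atoms; the optimised saddle point has it as a boat.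

The saddle point and the minima on both sides were optimised at B3LYP-D3(BJ)/def2-SVP in the gas phase. Every other level enters as a single point on those structures. Three things are open. How high is the barrier at the level of the geometries? What do the other levels give for it, and for the reaction energy? By how much does each differ from the geometries' own level?

One convention comes in front of the energies: the level is B3LYP-D3(BJ)/def2-SVP in the gas phase and the energies are given in electronic energy, unless something else is named; a barrier is counted from the reactant at its lowest located minimum.

The barriers stand side by side: with the saddle point and the minima on both sides kept as optimised at B3LYP-D3(BJ)/def2-SVP, the barrier in electronic energy above the reactant at its lowest located minimum in the gas phase comes to 26.3 kcal/mol at B3LYP-D3(BJ)/def2-SVP, 25.9 kcal/mol at B3LYP-D3(BJ)/6-31G(d), 30.1 kcal/mol at PBE0-D3(BJ)/def2-SVP and 32.5 kcal/mol at ωB97X-D/6-311+G(d,p).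

The reaction energies are taken in the same order of levels. The level of the geometries yields a reaction energy of -16.3 kcal/mol in electronic energy between the separate, relaxed molecules of the two sides at B3LYP-D3(BJ)/def2-SVP in the gas phase. With the other basis set the calculation finds a reaction energy of -16.8 kcal/mol in electronic energy between the separate, relaxed molecules of the two sides at B3LYP-D3(BJ)/6-31G(d)//B3LYP-D3(BJ)/def2-SVP in the gas phase. Next comes a reaction energy of -17.6 kcal/mol in electronic energy between the separate, relaxed molecules of the two sides at PBE0-D3(BJ)/def2-SVP//B3LYP-D3(BJ)/def2-SVP in the gas phase. The fourth level gives a reaction energy of -17.1 kcal/mol in electronic energy between the separate, relaxed molecules of the two sides at ωB97X-D/6-311+G(d,p)//B3LYP-D3(BJ)/def2-SVP in the gas phase.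

What remains is the shift of the barrier for each single-point level. Set against B3LYP-D3(BJ)/def2-SVP, B3LYP-D3(BJ)/6-31G(d)//B3LYP-D3(BJ)/def2-SVP moves the barrier, counted from the reactant at its lowest located minimum, by 0.4 kcal/mol, which counts as about the same, both in electronic energy in the gas phase. Set against B3LYP-D3(BJ)/def2-SVP, PBE0-D3(BJ)/def2-SVP//B3LYP-D3(BJ)/def2-SVP raises the barrier, counted from the reactant at its lowest located minimum, by 3.8 kcal/mol, both in electronic energy in the gas phase. Set against B3LYP-D3(BJ)/def2-SVP, ωB97X-D/6-311+G(d,p)//B3LYP-D3(BJ)/def2-SVP raises the barrier, counted from the reactant at its lowest located minimum, by 6.2 kcal/mol, both in electronic energy in the gas phase.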